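`O=C(C(F)(F)F)[C:2]([CH:9]=[C:1]=[O:5])=[O:4].C[C:7](C(F)(F)F)=[O:6]`

What sits on the reacting atoms? C2 carries the carbonyl oxygen O4 and a trifluoroacetyl group, and it is joined through C9 to C1, the central carbon of a ketene with O5 at its end. In the partner, C7 carries the carbonyl oxygen O6, a methyl group and a trifluoromethyl group. The reaction as drawn runs `O=C(C(F)(F)F)[C:2]([CH:9]=[C:1]=[O:5])=[O:4].C[C:7](C(F)(F)F)=[O:6]>>C[C@@:7]1(C(F)(F)F)[O:4][C:2](C(=O)C(F)(F)F)=[CH:9][C:1](=[O:5])[O:6]1`. As drawn, from left to right, this step is a [4+2] cycloaddition of an alpha-oxoketene with a carbonyl compound to a 1,3-dioxin-4-one.

Which bonds must change? Two bonds form, O4-C7 and C1-O6. C2-C9 rises to a double bond, and O4-C2 drops to a single bond. C9-C1 drops to a single bond, and so does C7-O6. The product as drawn holds a six-membered ring. C7 then bears two ring oxygens, the methyl group and the trifluoromethyl group.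

What should the structures alone lead one to think? The forecaster reasoned that C1 would accept a lone pair readily because the trifluoroacetyl group would draw electron density away. It argued that O6 should be the nucleophile despite a weakened donor power. The forecaster thought that closing O4-C7 at a quaternary carbon would be the more reluctant event. The forecaster expected C1-O6 to change before O4-C7. The path should still cross one transition state with no intermediate, in a single stage. The forecaster reasoned that a reactive ketene would help the barrier and that a deactivated ketone oxygen would hurt it. It reasoned that the step would release energy and that the transition state would therefore lie near the middle of the path.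

Now for the calculation. The level is B3LYP-D3(BJ)/def2-SVP in the gas phase and the energies are given in electronic energy, unless something else is named; a barrier is counted from the complex of the two partners. Charges are IAO charges and bond orders are Wiberg bond orders in the IAO basis.

How far apart do O4 and C7 stand, and C1 and O6? 25% into the stretch of the path in which the bonds change, the electronic energy at B3LYP-D3(BJ)/def2-SVP in the gas phase stands at 6.9 kcal/mol above the complex of the two partners; O4-C7 is 2.27 Å long (bond order 0.10), C1-O6 is 2.21 Å long (0.13).

Where does the transition state lie? The transition state comes at 46% of the stretch of the path in which the bonds change. The blind forecast that the transition state would be central does not hold: judged by how far the bond changes have come, the transition state is early.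

And how high is that point? The calculation gives a barrier in electronic energy above the complex of the two partners at B3LYP-D3(BJ)/def2-SVP in the gas phase that comes to 7.8 kcal/mol. Beside it stands a barrier in electronic energy above the complex of the two partners at ωB97M-V/def2-TZVP//B3LYP-D3(BJ)/def2-SVP in the gas phase that comes to 11.3 kcal/mol. The blind forecast of 15.0 kcal/mol for the barrier in electronic energy above the complex of the two partners at B3LYP-D3(BJ)/def2-SVP in the gas phase came out 7.2 kcal/mol too high.

Do C1-O6 and O4-C7 change together or one after the other? C1-O6 reaches half of its change at 64% of the stretch of the path in which the bonds change, and O4-C7 reaches half of its change at 69% of that stretch. Turning to the sequence of these two bonds, the blind forecast that C1-O6 would change before O4-C7 along the path stays open: the calculation does not settle it.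

What do O4-C7 and C1-O6 look like further on? 76% into the stretch of the path in which the bonds change, the electronic energy at B3LYP-D3(BJ)/def2-SVP in the gas phase stands at 0.4 kcal/mol above the complex of the two partners; O4-C7 is 1.79 Å long (bond order 0.57), C1-O6 is 1.60 Å long (0.67).

At 76% of that stretch the path is not yet at its end: the energy there lies 20.0 kcal/mol above the minimum at the product end of the path. The step has a reaction energy of -19.6 kcal/mol in electronic energy between the minima at the two ends of the path at B3LYP-D3(BJ)/def2-SVP in the gas phase.

How many stages does the path run in? The blind forecast that the path would run in one stage does not hold: the path runs in two stages through a single transition state, with no minimum between them.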